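The forecaster thought of a cyclic array of six atoms on seeing the two structures. The step as drawn runs from the imidate on the left to the amide on the right: `FC(F)(F)O[C@@H:3]([CH:7]=[CH2:8])[O:4][C:6](C(F)(F)F)=[NH:2]>>FC(F)(F)O/[CH:3]=[CH:7]/[CH2:8][NH:2][C:6](C(F)(F)F)=[O:4]`. The step drawn here, read from left to right, is a [3,3]-sigmatropic rearrangement of an allylic imidate to an amide (the Overman type). In the reactant, C3 carries the trifluoromethoxy oxygen, the alkene carbon C7 and O4. O4 links C3 to C6, and C6 bears the trifluoromethyl group and a double bond to N2. C8 is the terminal alkene carbon, joined to C7 by a double bond. N2-C8 forms and O4-C3 breaks. In the same step C6-O4 rises to a double bond and N2-C6 drops to a single bond, while C3-C7 rises to a double bond and C7-C8 drops to a single bond. The product carries the trifluoromethoxy oxygen on an alkene carbon and a carbonyl at C6, with N2 bound to C6 and C8.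

The forecaster reasoned that positive charge building at C3 would spread onto the trifluoromethoxy oxygen as O4-C3 lengthened. It reasoned that the new double bond between C3 and C7 would also be of the enol-ether type. Both effects should favour cleavage of O4-C3, and the breaking bond should be long at the transition state. The forecaster argued that the trifluoromethyl group on C6 would pull electron density from N2 and make it a weaker nucleophile toward C8. The forming bond N2-C8 should therefore still be long at the transition state, and it should be longer than O4-C3. The forecaster supposed, probably mistakenly, that the same group should make the carbonyl at O4 very favourable (an amide is favoured over its imidate with or without that group); it concluded that this would keep the barrier down. The forecaster judged that the two bonds would show roughly symmetric progress and that the transition state would be central between reactant and product.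

In the calculation the saddle point has a single imaginary frequency of 367i cm-1, and its six reacting atoms form a chair ring. Unless the sentence names something else, read every energy as enthalpy at ωB97M-V/def2-TZVP on geometries from B3LYP-D3(BJ)/def2-SVP in the gas phase and every barrier as measured from the reactant at its lowest located minimum. The climb from the reactant to this saddle point comes out as a 36.3 kcal/mol barrier above the reactant at its lowest located minimum, in enthalpy at ωB97M-V/def2-TZVP//B3LYP-D3(BJ)/def2-SVP in the gas phase. The blind forecast of 24.0 kcal/mol for the barrier in enthalpy above the reactant at its lowest located minimum at ωB97M-V/def2-TZVP//B3LYP-D3(BJ)/def2-SVP in the gas phase was 12.3 kcal/mol too low. For the step as a whole the calculation has a reaction energy that comes to -12.6 kcal/mol between the reactant and the product, each at its lowest located minimum, in enthalpy at ωB97M-V/def2-TZVP//B3LYP-D3(BJ)/def2-SVP in the gas phase.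

Now the geometry of the two bonds. The path starts with O4-C3 at 1.43 Å at the reactant end of the path, and the saddle point has O4-C3 at 2.00 Å at the transition state. The forecast of 2.00 Å for O4-C3 was exactly right, which counts as a hit. The forming bond appears at the saddle point as N2-C8 at 2.27 Å. The forecast of 2.30 Å for N2-C8 was 0.03 Å too long, which counts as a hit. The path ends with N2-C8 at 1.45 Å at the product end of the path.

Bond orders are Wiberg bond orders in the IAO basis and charges are IAO charges, at B3LYP-D3(BJ)/def2-SVP. At the saddle point the two bonds carry a bond order of 0.26 for N2-C8 at the transition state and a bond order of 0.33 for O4-C3. Around C6 the same structure has a bond order of 1.38 for C6-O4 and a bond order of 1.57 for N2-C6. Along the carbon chain C3, C7 and C8 it has a bond order of 1.33 for C3-C7 and a bond order of 1.57 for C7-C8. Of the stretching of the two forming and breaking bonds in the imaginary mode, N2-C8 makes up 54%. As to progress, N2-C8 has covered 26% of the way to its product bond order at the transition state, and O4-C3 has covered 64% of the way to its product bond order. At the transition state, N2-C8 is less advanced than O4-C3. By this measure, the progress of the two bonds is less symmetric than the forecaster expected. Along the path the bonds change in one stage. On average the two forming and breaking bonds stand at 45% of their change in bond order at the transition state. The blind forecast that the transition state would be central holds: the saddle point is central.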